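Task: for the reaction `CC(=O)Oc1ccc([C:6]#[N+:8][S-:9])cc1.CO[CH:7]=[CH2:3]>>CO[C@H:7]1[S:9][N:8]=[C:6](c2ccc(OC(C)=O)cc2)[CH2:3]1`, locate the transition state on the path and state the height of the barrier.

Answer. At the reactant end stand two separate molecules. One of them, `CC(=O)Oc1ccc([C:6]#[N+:8][S-:9])cc1`, carries a benzene ring with two groups para to each other: an acetoxy group, bound through oxygen, and C6. C6 is triply bonded to N8. N8 bears a formal positive charge and is bonded to S9, which bears a formal negative charge and has no other neighbour. C6, N8 and S9 thus make a chain of three atoms, and the two ends of this chain, C6 and S9, are the atoms that take up new bonds. The other molecule, `CO[CH:7]=[CH2:3]`, is a small alkene. C7 bears a methoxy group and one hydrogen, C3 is a methylene end, and C3-C7 is the double bond.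

The product as drawn, `CO[C@@H:7]1[CH2:3][C:6](c2ccc(OC(C)=O)cc2)=[N:8][S:9]1`, contains a five-membered ring made of sulfur, nitrogen and three carbons. Read round the ring, the atoms are S9, N8, C6, C3 and C7. C6 keeps the aryl group, C7 keeps the methoxy group, and C7 is drawn as a stereocentre. Two bonds form: C6-C3 and S9-C7. C3-C7 drops to a single bond, and C6-N8, drawn triple on the left, is drawn double on the right. N8 takes up no new bond to either alkene carbon.

The step drawn here, read from left to right, is a 1,3-dipolar cycloaddition of a nitrile sulfide to an alkene.

Now the path. What follows is electronic energy at B3LYP-D3(BJ)/def2-SVP in the gas phase wherever nothing else is named, with each barrier counted from the complex of the two partners. Further, by bond order is meant the Wiberg bond order in the IAO basis.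

The atoms to watch are C6 with C3 and S9 with C7: at 25% of the stretch of the path in which the bonds change the electronic energy at B3LYP-D3(BJ)/def2-SVP in the gas phase is 11.6 kcal/mol above the complex of the two partners, with C6-C3 at 2.28 Å (bond order 0.25), S9-C7 at 3.03 Å (0.15).

Where does the transition state lie? The transition state lies at 28% of the stretch of the path in which the bonds change. Judged by how far the bond changes have come, the transition state is early, and the path has a single stage.

How high is the barrier? The calculation finds a barrier in electronic energy above the complex of the two partners at B3LYP-D3(BJ)/def2-SVP in the gas phase that comes to 11.7 kcal/mol. Beside it stands a barrier in electronic energy above the complex of the two partners at ωB97M-V/def2-TZVP//B3LYP-D3(BJ)/def2-SVP in the gas phase that comes to 15.0 kcal/mol.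

Then look again at C6-C3 and S9-C7: at 49% of the stretch of the path in which the bonds change the electronic energy at B3LYP-D3(BJ)/def2-SVP in the gas phase is 3.9 kcal/mol above the complex of the two partners, with C6-C3 at 1.83 Å (bond order 0.71), S9-C7 at 2.82 Å (0.41).

At 49% of that stretch the path is not yet at its end: the energy there lies 38.7 kcal/mol above the minimum at the product end of the path. The calculation gives a reaction energy of -34.8 kcal/mol in electronic energy between the minima at the two ends of the path at B3LYP-D3(BJ)/def2-SVP in the gas phase. This step's reaction energy is better taken from ωB97M-V/def2-TZVP, which on the same geometries gives -44.8 kcal/mol.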